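The bonds to be made and broken can be read from the drawn reaction `COC[C:7]#[CH:9].C[S:5][OH:4]>>COC/[CH:7]=[CH:9]/[S@@:5](C)=[O:4]`: C7-H4 forms, C9-S5 forms and O4-H4 breaks. The starting alkyne `[CH:9]#[C:7]COC` is terminal, with a hydrogen on C9 and the methoxymethyl group on C7. In the partner `C[S:5][OH:4]`, S5 carries a methyl group and O4, and O4 carries H4. In the product `COC/[CH:7]=[CH:9]/[S@@:5](C)=[O:4]`, the former H4 is bonded to C7, S5 is bonded to C9, and O4 is drawn double to S5, which keeps its methyl group. C7-C9 is drawn triple on the left and double on the right.

As drawn, from left to right, this step is a syn addition of a sulfenic acid to an alkyne over five centres, giving the vinyl sulfoxide.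

Between these two ends lies one saddle point, and its height is the subject here. How high is it? Which energy, which zero, which level of theory and which medium does a quoted height belong to? Does the figure stay put when the level changes and the structures do not? Does it stay put when a continuum medium is added?

A barrier becomes a definite number only once those choices are named. In this discussion, unless something else is named, barriers are counted from the separated molecules and given in electronic energy, in the gas phase, at ωB97M-V/def2-TZVP//B3LYP-D3(BJ)/def2-SVP. For the saddle point of this step, the calculation gives a 12.9 kcal/mol barrier at ωB97M-V/def2-TZVP//B3LYP-D3(BJ)/def2-SVP in the gas phase, in electronic energy, above the separated molecules. That is one correct statement of the height, tied to one setting.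

The structures can now stay as they are while the functional and the basis set change. Keeping the structures of the saddle point and of the minima on both sides as B3LYP-D3(BJ)/def2-SVP gave them, the barrier in electronic energy above the separated molecules in the gas phase is 7.3 kcal/mol at B3LYP-D3(BJ)/def2-SVP, 8.9 kcal/mol at B3LYP-D3(BJ)/def2-TZVP, 15.6 kcal/mol at M06-2X/6-311+G(d,p), 13.3 kcal/mol at M06-2X/def2-TZVP and 12.9 kcal/mol at ωB97M-V/def2-TZVP. Each of these figures can then be set beside the barrier at the level that supplied the geometries. Staying with the same functional, set against B3LYP-D3(BJ)/def2-SVP, B3LYP-D3(BJ)/def2-TZVP//B3LYP-D3(BJ)/def2-SVP raises the barrier, counted from the separated molecules, by 1.6 kcal/mol; both barriers are in electronic energy in the gas phase. Changing the functional, set against B3LYP-D3(BJ)/def2-SVP, M06-2X/6-311+G(d,p)//B3LYP-D3(BJ)/def2-SVP raises the barrier, counted from the separated molecules, by 8.3 kcal/mol; both barriers are in electronic energy in the gas phase. With the other basis set for that functional, set against B3LYP-D3(BJ)/def2-SVP, M06-2X/def2-TZVP//B3LYP-D3(BJ)/def2-SVP raises the barrier, counted from the separated molecules, by 6.0 kcal/mol; both barriers are in electronic energy in the gas phase.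

The medium comes last, with two continuum models for each of two solvents. The barrier, counted from the separated molecules, rises by 2.8 kcal/mol on the way from the gas phase into a conductor-like polarizable continuum model of acetonitrile, at B3LYP-D3(BJ)/def2-SVP, in electronic energy. With the second model of the same solvent, the barrier, counted from the separated molecules, rises by 2.4 kcal/mol on the way from the gas phase into the SMD (solvation model based on density) continuum model of acetonitrile, at B3LYP-D3(BJ)/def2-SVP, in electronic energy. In the other solvent, the barrier, counted from the separated molecules, rises by 1.6 kcal/mol on the way from the gas phase into a conductor-like polarizable continuum model of toluene, at B3LYP-D3(BJ)/def2-SVP, in electronic energy. With its second model, the barrier, counted from the separated molecules, rises by 1.1 kcal/mol on the way from the gas phase into the SMD (solvation model based on density) continuum model of toluene, at B3LYP-D3(BJ)/def2-SVP, in electronic energy.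

Where does the step lead? The step shows a reaction energy of -17.9 kcal/mol at B3LYP-D3(BJ)/def2-SVP in the gas phase, in electronic energy, between the minima at the two ends of the path. The same path has a reaction energy of -26.4 kcal/mol at ωB97M-V/def2-TZVP//B3LYP-D3(BJ)/def2-SVP in the gas phase, in electronic energy, between the minima at the two ends of the path.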